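Begin with what the forecaster had in front of it: the structures, the bonds that change, the level, the medium and the question. It saw no energy, no length and no charge from the calculation. You can stand in the same place, so here is the reaction as it was drawn: `COC(OC)/[C:5](C)=[S+:2]/[O-:9].CC(=O)[C:6]#[CH:8]>>COC(OC)[C@@:5]1(C)[S:2][O:9][CH:8]=[C:6]1C(C)=O`.

As drawn, from left to right, this step is a 1,3-dipolar cycloaddition of a sulfine (a thiocarbonyl oxide) to an alkyne.

Partner A is `COC(OC)/[C:5](C)=[S+:2]/[O-:9]`, which bears S2, C5 and O9, and partner B is `[CH:8]#[C:6]C(C)=O`, which bears C6 and C8.

What can you read off the drawing? C5 carries a methyl group and a dimethoxymethyl group, the acetyl group stands on C6, and C8 is the terminal alkyne carbon. Two bonds form, C5-C6 and O9-C8, and the drawn product is a five-membered ring of C5, S2, O9, C8 and C6.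

What would you make of that with no computer at hand? The forecaster reasoned that the acetyl group would make C8 the electrophilic end of the alkyne. It thought that O9 would be the nucleophilic end of the dipole. The forecaster concluded that O9-C8 should be the shorter forming bond at the transition state and that C5-C6 should trail it.

And the barrier? The forecaster reasoned that the two groups on C5 and the bending of the alkyne would push the barrier up. It also judged sulfines to be rather unreactive dipoles. The acetyl group should help on the other side. The forecaster weighed these points and guessed a figure for the climb above the complex of the two partners.

Last, the look of the transition state. The forecaster pictured bond formation as partial at both ends and concluded that the transition state would be central.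

Now turn to the calculation: what follows is free energy (low modes after Grimme, 1 M) at ωB97M-V/def2-TZVP on geometries from B3LYP-D3(BJ)/def2-SVP in the gas phase wherever nothing else is named, with each barrier counted from the complex of the two partners. The saddle point it locates has a single imaginary frequency of 463i cm-1. How high does it stand? The climb comes out as a barrier in free energy (low modes after Grimme, 1 M) above the complex of the two partners at ωB97M-V/def2-TZVP//B3LYP-D3(BJ)/def2-SVP in the gas phase that comes to 27.2 kcal/mol.

The blind forecast of 24.0 kcal/mol for the barrier in free energy (low modes after Grimme, 1 M) above the complex of the two partners at ωB97M-V/def2-TZVP//B3LYP-D3(BJ)/def2-SVP in the gas phase lies 3.2 kcal/mol under the calculated value.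

The step as a whole comes to a reaction energy of -43.0 kcal/mol in free energy (low modes after Grimme, 1 M) between the minima at the two ends of the path at ωB97M-V/def2-TZVP//B3LYP-D3(BJ)/def2-SVP in the gas phase.

What about the two new bonds at the saddle point? The carbon-carbon contact has C5-C6 at 2.60 Å at the transition state.

The forecast of 2.45 Å for C5-C6 is 0.15 Å shorter than the calculated value and counts as a hit.

On the oxygen side you find O9-C8 at 1.78 Å.

The forecast of 2.05 Å for O9-C8 is 0.27 Å longer than the calculated value.

For scale, the two bonds end up with C5-C6 at 1.53 Å at the product end of the path and O9-C8 at 1.33 Å.

How does the electron count look at the saddle point? Here, the bond orders are of Wiberg's kind, in the IAO basis and the charges are IAO charges, at B3LYP-D3(BJ)/def2-SVP. Between the molecules, partner A has given up 0.16 e of charge at the transition state. Of the two frontier pairings, the gap from the HOMO of partner A to the LUMO of partner B at B3LYP-D3(BJ)/def2-SVP, 4.7 eV, is smaller than the gap from the HOMO of partner B to the LUMO of partner A at B3LYP-D3(BJ)/def2-SVP, 5.5 eV.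

How far has each bond come? The saddle point has a C5-C6 bond order of 0.19 at the transition state and an O9-C8 bond order of 0.52. The remaining changing bonds show a C5-S2 bond order of 1.40, a C6-C8 bond order of 2.31 and an S2-O9 bond order of 1.05. Now look at the motion across the saddle point: of the stretching of the two forming bonds in the imaginary mode, O9-C8 makes up 86%. In terms of progress, C5-C6 has made 19% of its change in bond order at the transition state, and O9-C8 has made 43% of its change in bond order. The two forming bonds have made 31% of their change in bond order on average.

Where on the path does that put the saddle point?

The blind forecast that the transition state would be central does not hold: this is an early transition state.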